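Which bonds have to be made and broken on the way from left to right in `C[C@:3]1(C(F)F)[CH2:8][C:4](=O)[O:6]1>>C[C:3](C(F)F)=[O:6].O=[C:4]=[CH2:8]`?

As drawn, from left to right, this step is a [2+2] cycloreversion of a beta-lactone to a ketene and a carbonyl compound.

Two ring bonds break: C8-C3 and O6-C4. No new link joins two atoms that stand apart in the drawn reactant. The other two ring bonds stay, and each of them gains an order: C8-C4 rises to a double bond, and C3-O6 rises to a double bond.

What does the reactant look like around those bonds? `C[C@:3]1(C(F)F)[CH2:8][C:4](=O)[O:6]1` is one molecule with a ring of four atoms. Going round the ring, C3 is joined to C8, C8 to C4, C4 to O6, and O6 back to C3.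

What sits at each of these ring atoms? C3 is a stereocentre: beyond its ring bonds to C8 and O6, it bears a methyl group and a difluoromethyl group. Both fluorine atoms stand on the carbon of that group, and this carbon takes no part in the bonds that change. C8 is a methylene carbon between C3 and C4. C4 is the carbonyl carbon of the lactone and carries the exocyclic oxygen. O6 is the ring oxygen, between C4 and C3.

What is new on the right? The ring is gone, and two molecules stand in its place. In `C[C:3](=[O:6])C(F)F`, C3 bears the new double bond to O6 and keeps its methyl and difluoromethyl groups, and its stereocentre is gone. In the ketene `[CH2:8]=[C:4]=O`, C4 bears its exocyclic oxygen and a new double bond to C8, which is now a methylene end.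

Barriers from the reactant at its lowest located minimum, in electronic energy, in the gas phase, on geometries optimised at B3LYP-D3(BJ)/def2-SVP.

-3.4 kcal/mol: by so much this step's barrier moves from B3LYP-D3(BJ)/def2-SVP, 54.3 kcal/mol, to B3LYP-D3(BJ)/def2-TZVP, 50.9 kcal/mol.

Among the 161 steps of its class computed alike the median move is -2.7 kcal/mol; between -3.6 kcal/mol and -2.3 kcal/mol lie eight of ten: this step lies inside that span.

A next step of this class computed alike: its barrier at B3LYP-D3(BJ)/def2-SVP plus the class's median, give or take 0.9 kcal/mol, is what to expect at B3LYP-D3(BJ)/def2-TZVP: it held in eight of ten or more of these steps.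

For this step the sum is 51.6 kcal/mol and the barrier at B3LYP-D3(BJ)/def2-TZVP 50.9 kcal/mol: 0.7 kcal/mol apart, within the allowance. This step's barrier is better taken from ωB97M-V/def2-TZVP, which on the same geometries gives 58.3 kcal/mol.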